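Take nothing on trust and start at the reactant end of the path, from the structures alone: `C[C:5]#[N+:1][CH-:8][C:7](C1OCCO1)=[CH2:3]>>C[C:5]1=[N:1][CH:8]=[C:7](C2OCCO2)[CH2:3]1`. Read the left side atom by atom. C5 carries a methyl group and is joined by a triple bond to N1, which bears the formal positive charge. N1 is bonded to C8, a carbon with one hydrogen and the formal negative charge. C8 is bonded to C7, and C7 carries the dioxolane ring and a double bond to the methylene end C3. The chain runs C5, N1, C8, C7, C3, and its two outer atoms are unbonded on this side.

Now the right side. The product has a five-membered ring with one nitrogen in it, and the dioxolane ring stands on that ring as a substituent. Only one bond is drawn as new: C5-C3 forms. The remaining changes in the drawing need checking too. C7-C3 drops to a single bond, C8-C7 rises to a double bond, and C5-N1 is drawn triple on the left and double on the right.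

The step drawn here, read from left to right, is a 1,5-electrocyclisation of a C-vinyl nitrile ylide.

A name is no evidence; the atoms are. In what follows, the level is B3LYP-D3(BJ)/def2-SVP in the gas phase and the energies are given in electronic energy, unless something else is named; a barrier is counted from the minimum at the reactant end of the path. Likewise, bond orders are Wiberg bond orders in the IAO basis and charges are IAO charges.

Where does the transition state lie? The transition state lies at 34% of the stretch of the path in which the bonds change. What separates C5 from C3 at that point? At 34% of the stretch of the path in which the bonds change the electronic energy at B3LYP-D3(BJ)/def2-SVP in the gas phase is 12.8 kcal/mol above the minimum at the reactant end of the path, with C5-C3 at 2.44 Å (bond order 0.32). And what does the climb cost? The calculation gives a barrier in electronic energy above the minimum at the reactant end of the path at B3LYP-D3(BJ)/def2-SVP in the gas phase that comes to 12.8 kcal/mol. Beside it stands a barrier in electronic energy above the minimum at the reactant end of the path at ωB97M-V/def2-TZVP//B3LYP-D3(BJ)/def2-SVP in the gas phase that comes to 10.2 kcal/mol.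

How far has the bond change come at the transition state? Judged by how far the bond change has come at the transition state, 26% (under 40% early, over 60% late), the transition state is early; the per cent of the stretch says where it lies on the way, which is another measure. At which point of the stretch has C5-C3 reached the middle of its own change? C5-C3 is half changed at 52% of the stretch of the path in which the bonds change. The path has a single stage.

Keep an eye on C5 and C3. What length does C5-C3 reach toward the close of the stretch? At 98% of the stretch of the path in which the bonds change the electronic energy at B3LYP-D3(BJ)/def2-SVP in the gas phase is 26.7 kcal/mol below the minimum at the reactant end of the path, with C5-C3 at 1.67 Å (bond order 0.95). The point at 98% of that stretch is not the path's end: its energy stands 15.0 kcal/mol above the minimum at the product end of the path. For the step as drawn, the calculation returns a -41.7 kcal/mol reaction energy in electronic energy between the minima at the two ends of the path at B3LYP-D3(BJ)/def2-SVP in the gas phase. With the geometries unchanged, a better level, ωB97M-V/def2-TZVP, gives this step a reaction energy of -50.8 kcal/mol.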